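Question: what is meant by the barrier of this step, and which numbers can be quoted for its one saddle point?

The bonds change in a ring of six atoms, and the drawn reaction names all of them but the hydrogen: `CS[C:5](=[S:6])[O:4][C:2]1(C(F)F)CC[CH2:3]1>>CS[C:5]([SH:6])=[O:4].FC(F)[C:2]1=[CH:3]CC1`. Going round the ring, H3 stands on C3, C3 is joined to C2, C2 to O4, O4 to C5, C5 to S6, and S6 closes the ring by taking H3. As drawn, from left to right, this step is a Chugaev elimination. H3-S6 forms; H3-C3 and C2-O4 break. C3-C2 rises to a double bond, O4-C5 rises to a double bond, and C5-S6 drops to a single bond. Two molecules leave the ring: one holds C5, O4 and S6 with the former H3, the other holds C2 and C3 with the difluoromethyl group on C2.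

Three things are open. How high is the saddle point? From which starting point is it counted? What do other levels give on the same geometries?

For the answer, here the level is ωB97M-V/def2-TZVP//B3LYP-D3(BJ)/def2-SVP in the gas phase, energies are told in electronic energy and a barrier is measured from the reactant at its lowest located minimum, save where something else is named. The step then has a barrier of 43.5 kcal/mol at ωB97M-V/def2-TZVP//B3LYP-D3(BJ)/def2-SVP in the gas phase, in electronic energy, above the reactant at its lowest located minimum.

The path offers a second starting point: the minimum at its reactant end. Counted from there, the step has a barrier of 40.7 kcal/mol at ωB97M-V/def2-TZVP//B3LYP-D3(BJ)/def2-SVP in the gas phase, in electronic energy, above the minimum at the reactant end of the path.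

Now the level of theory, with the geometries held fixed. With the saddle point and the minima on both sides kept as optimised at B3LYP-D3(BJ)/def2-SVP, the barrier in electronic energy above the reactant at its lowest located minimum in the gas phase comes to 36.5 kcal/mol at B3LYP-D3(BJ)/def2-SVP, 44.1 kcal/mol at M06-2X/6-311+G(d,p), 46.9 kcal/mol at M06-2X/6-31G(d), 38.0 kcal/mol at PBE0-D3(BJ)/def2-TZVP and 43.5 kcal/mol at ωB97M-V/def2-TZVP. Each shift is taken against the level that produced the geometries. Taken that way, from B3LYP-D3(BJ)/def2-SVP to M06-2X/6-311+G(d,p)//B3LYP-D3(BJ)/def2-SVP the barrier, counted from the reactant at its lowest located minimum, rises by 7.6 kcal/mol; both barriers are in electronic energy in the gas phase. Likewise, from B3LYP-D3(BJ)/def2-SVP to M06-2X/6-31G(d)//B3LYP-D3(BJ)/def2-SVP the barrier, counted from the reactant at its lowest located minimum, rises by 10.4 kcal/mol; both barriers are in electronic energy in the gas phase. And from B3LYP-D3(BJ)/def2-SVP to PBE0-D3(BJ)/def2-TZVP//B3LYP-D3(BJ)/def2-SVP the barrier, counted from the reactant at its lowest located minimum, rises by 1.5 kcal/mol; both barriers are in electronic energy in the gas phase.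

Where does the step lead? The step has an 8.8 kcal/mol reaction energy at B3LYP-D3(BJ)/def2-SVP in the gas phase, in electronic energy, between the minima at the two ends of the path. It also has a 9.0 kcal/mol reaction energy at ωB97M-V/def2-TZVP//B3LYP-D3(BJ)/def2-SVP in the gas phase, in electronic energy, between the minima at the two ends of the path.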